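To find the bonds that have to be made and broken, read the labels on this step: `[H]/N=[C:6](\N)[NH:3]/[C:1](C)=[N:2]/C>>[H]/N=[C:6](\N)[N:2](C)/[C:1](C)=[N:3]/[H]`. In this step, as in every member of its class, a carbon-nitrogen bond forms, a carbon-nitrogen bond breaks, a carbon-nitrogen single bond becomes a double bond and a carbon-nitrogen double bond becomes a single bond; the members are steps that start from one molecule, all from a public data set and recomputed here. For the class it counts which bonds change and which of them share an atom, nothing else in the molecule; no member has more than 9 non-hydrogen atoms.

Which bonds are they here? N2-C6 is the new bond, and C6-N3 is the bond that breaks. In the same step, C1-N3 rises to a double bond and N2-C1 drops to a single bond.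

What do you have at the start? The reactant is one open-chain molecule in which N3 links two carbons, C6 and C1. C6 carries an amino group, a doubly bonded nitrogen with one hydrogen, and N3. N3 bears one hydrogen and has single bonds to C6 and C1. C1 carries a methyl group and has a double bond to N2. N2 bears a methyl group of its own and has no hydrogen.

How can C6 reach its new partner? N2 and N3 are both attached to C1, so C6 exchanges one of these nitrogens for the other. At the saddle point, C1, N2, C6 and N3 form a ring of four atoms. And what is new in the product? N2 now bears C1, C6 and its methyl group, while N3 bears one hydrogen and is doubly bonded to C1.

B3LYP-D3(BJ)/def2-SVP for energies, geometries and harmonic frequencies alike, an ideal gas at 298.15 K and 1 atm; in this class one molecule passes through the saddle point, and barriers count from the minimum at the reactant end of the path. A free energy of activation holds more than the electronic barrier: the changes in zero-point energy and thermal enthalpy, and the entropy change times minus the temperature. -2.9 kcal/mol: that is the correction of this step, whose barrier is 60.6 kcal/mol in electronic energy and 57.7 kcal/mol in free energy. -0.4 kcal/mol is the entropy term by itself: translation and nearly all rotation of the single molecule carry through to the saddle point unchanged. Four in five of 76 counted steps of the class show a correction from -3.2 kcal/mol to -0.7 kcal/mol, median -1.8 kcal/mol; this step's correction lies inside that range. A margin of 1.4 kcal/mol around the electronic barrier less 1.8 kcal/mol took in at least four in five of these steps: keep it for a further step. The rule's answer for this step is 58.8 kcal/mol, the calculated barrier 57.7 kcal/mol; they part by 1.1 kcal/mol: inside the margin.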